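A student asks: how high is the barrier for this step? Before any energy, we read the drawing.

`[Pd+:5]<-1<-2([c:6]3ncc(C(=O)OCCc4ccccc4)nc3)(<-[CH2:2]=[CH2:3]1)<-[P:4](C)(C)CC[P:1]2(C)C>>[Pd+:5]<-1<-2<-3(<-[P:1](CC[P:4]3(C)C)(C)C)[CH2:3][CH2:2][c:6]32ncc(n[cH]31)C(=O)OCCc1ccccc1`

The neural network potential OrbMol v2 yielded both geometries and energies. Begin with what sits on the metal. Pd5 carries a pyrazine ring through C6, and the two ring nitrogens stay unbonded to the metal in this drawing. The ring carbon para to C6 bears an ester, whose oxygen leads through an ethane link to a phenyl ring. Ethene sits side-on on Pd5 through C2 and C3. At the start Pd5 carries bis(dimethylphosphino)ethane. Now ask what kind of step this is. As drawn, the step is an insertion of an alkene into a bond between cationic palladium and an aryl carbon. Which atoms move? As drawn, C6-C2 forms, Pd5-C2 breaks, C2-C3 drops to a single bond and Pd5-C6 loosens. In the end drawing, C3 is the carbon bonded to Pd5, and C2-C3 links it to the pyrazine ring.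

The drawing leaves some questions open. What lies opposite what on the metal? On Pd5, C6 lies opposite P4 at the start and C3 opposite P1 at the end, and no rearranged form was examined. Where does the alkene lie before it moves? At the start the alkene already lies in the plane of the other ligands, and the cost of turning it from an upright form is not counted. Where does the ring finish? The ring that moved stays on Pd5 at the end, side-on through C6 and its neighbour.

Now take the shape at the three points, starting with the new link. C6-C2 runs from 2.67 Å through 2.00 Å at the top of the barrier to 1.51 Å. C3-C2 passes from 1.36 Å through 1.43 Å at the top of the barrier to 1.53 Å. Turn next to the metal. In the starting form Pd5-C6 is 2.05 Å, at the top of the barrier 2.13 Å. At the top of the barrier Pd5-C2 measures 2.28 Å; it is 2.32 Å in the starting form and 2.77 Å in the final form. Pd5-C3 moves from 2.10 Å at the top of the barrier to 2.07 Å in the final form. Last come the phosphorus atoms. Pd5-P4 is 2.35 Å in the starting form, 2.28 Å at the top of the barrier and 2.22 Å in the final form. Pd5-P1 measures 2.32 Å at the top of the barrier, against 2.27 Å in the starting form and 2.38 Å in the final form.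

Before the energies, we settle how they were obtained. OrbMol v2 aims to copy ωB97M-V/def2-TZVPD, and a small network trained at that level on like steps corrected its electronic energies. And what charge does the system carry? The complex bears one positive charge, and the counterion was left out. The zero is the starting form, in gas-phase electronic energy, unless noted. The answer to the student is a barrier of 10.6 kcal/mol in electronic energy. One starting conformer stands behind the barrier. The same step also has a free energy barrier of 11.4 kcal/mol at 298 K and one atmosphere (Grimme's treatment of low modes). The correction enters the electronic energy only, and the thermal terms are the potential's own. Where does the step finish? The step ends 15.1 kcal/mol below its start in electronic energy. In free energy at 298 K the end lies at -13.6 kcal/mol against the start. From there, the final form faces a barrier of 25.7 kcal/mol in electronic energy for the way back.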